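`C[CH:6]=[N+:5]=[N-:9].C1[CH:4]=[CH:7]1`

Two bonds have to be made here, C6-C4 and N9-C7, and nothing in the drawing is broken outright. That is worth checking against the structures before any number is asked for.

The first partner is `C[CH:6]=[N+:5]=[N-:9]`: a methyl group on C6, then N5, then the terminal N9, with a formal positive charge on N5 and a formal negative charge on N9. The second partner is `C1[CH:4]=[CH:7]1`, a ring of three carbons in which C4 and C7 share the double bond. The product is `C[C@@H:6]1[N:5]=[N:9][C@@H:7]2C[C@H:4]12`. In it C6 is joined to C4 and N9 to C7, so a new ring of five atoms stands fused to the three-membered ring along C4-C7. C6-N5 drops to a single bond, and C4-C7 drops to a single bond as well. The reacting atoms C6, N5, N9, C7 and C4 make up a ring of five at the transition state.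

What has to be known, then? How high is the top of the path? Where on the path does it lie, and how long are the two new bonds there? Do the bond changes come in one stage or in several? And what do C6-C4 and N9-C7 look like near the product end?

Two conventions are needed to read any of this. On the bonds, bond orders are Wiberg bond orders in the IAO basis. On the energies, what follows is electronic energy at B3LYP-D3(BJ)/def2-SVP in the gas phase wherever nothing else is named, with each barrier counted from the complex of the two partners.

The place to look is the top of the climb, at the two gaps between the partners. In the calculation, 26% into the stretch of the path in which the bonds change, the electronic energy at B3LYP-D3(BJ)/def2-SVP in the gas phase stands at 8.8 kcal/mol above the complex of the two partners; C6-C4 is 2.33 Å long (bond order 0.25), N9-C7 is 2.44 Å long (0.20). As to where the saddle point itself stands, the transition state comes at 27% of the stretch of the path in which the bonds change. A sceptic asks how that position is to be named, and the reply is that judged by how far the bond changes have come, the transition state is early.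

How high is it, and does the height depend on the method? The path's own top corresponds to a barrier in electronic energy above the complex of the two partners at B3LYP-D3(BJ)/def2-SVP in the gas phase that comes to 8.8 kcal/mol. A single-point energy on the same geometries yields a barrier in electronic energy above the complex of the two partners at ωB97M-V/def2-TZVP//B3LYP-D3(BJ)/def2-SVP in the gas phase that comes to 10.8 kcal/mol.

Next comes the question of stages. Computed bond orders followed from end to end show that along the path the bonds change in one stage. For each new bond there is a midpoint to be located. For the carbon-carbon contact, C6-C4 reaches half of its change at 41% of the stretch of the path in which the bonds change. For the nitrogen-carbon contact, N9-C7 reaches half of its change at 51% of that stretch.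

What remains is the far end of the stretch, where the five-membered ring of the product is the thing to inspect: its two new bonds and the energy that goes with them. There, 97% into the stretch of the path in which the bonds change, the electronic energy at B3LYP-D3(BJ)/def2-SVP in the gas phase stands at 49.3 kcal/mol below the complex of the two partners; C6-C4 is 1.55 Å long (bond order 0.97), N9-C7 is 1.66 Å long (0.90).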